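Here is the reaction we take today: `CC(=O)[N-:1][N+:8](C)=[CH2:9].NC(=O)[CH:3]=[CH2:5]>>CC(=O)[N:1]1[N:8](C)[CH2:9][C@H:3](C(N)=O)[CH2:5]1`. The step drawn here, read from left to right, is a 1,3-dipolar cycloaddition of an azomethine imine to an alkene. Which groups sit at the reacting atoms? You find an acetyl group on N1 and a methyl group on N8, while C9 is a methylene end. On the other molecule, a carbamoyl group sits on C3, and C5 is a methylene end. What are these two molecules? The azomethine imine is an open chain, neutral overall, with a formal negative charge on N1 and a formal positive charge on N8. Its partner is an amide with a terminal alkene. Which bonds change? Two bonds form: C9-C3 and N1-C5. C9-N8, drawn double in the azomethine imine, drops to a single bond, and C3-C5 drops to a single bond as well. What do you get? You get a five-membered ring made of N1, N8, C9, C3 and C5, with no formal charges on its nitrogens, and C3 is now a stereocentre, with the configuration as drawn in the product. No structure was relaxed in a solvent model: each such model acts on the gas-phase geometries as they are; all barriers rest on electronic energies from B3LYP-D3(BJ)/def2-SVP; the zero of every barrier is the separated molecules. This step's barrier stands at 5.2 kcal/mol in a conductor-like polarizable continuum model of acetonitrile and at 4.0 kcal/mol in the SMD (solvation model based on density) continuum model of acetonitrile; that makes a shift of -1.2 kcal/mol. Taking the 247 counted steps of the class together, the median of the shifts is -0.7 kcal/mol, and -1.2 kcal/mol to -0.4 kcal/mol is the span of eight in ten; this step, itself counted, lies at the lower edge of that span. With a further step of the class in view, the barrier in the SMD model of acetonitrile is estimated as the one in the conductor-like model of acetonitrile less 0.7 kcal/mol; that estimate has a margin of 0.5 kcal/mol (so far does the span reach from its median); the margin speaks of the shift alone and leaves open whether either model is right; with 0.5 kcal/mol of margin on 0.7 kcal/mol, eight cases of ten share the sign of the shift, while its size runs from -1.2 kcal/mol to -0.4 kcal/mol. Worked through for this step, 5.2 kcal/mol less 0.7 kcal/mol equals 4.5 kcal/mol; computed in the SMD model of acetonitrile, the barrier is 4.0 kcal/mol, and that leaves 0.5 kcal/mol, inside the margin; the barrier in the conductor-like model of acetonitrile, left as it is, lies 1.2 kcal/mol from the value computed in the SMD model of acetonitrile. This step's numbers are for its exo transition state.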